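I take the step as drawn: `C[c:4]1[n:6][cH:3][n:2]([CH3:9])[cH:7]1>>C[C:4]1=[N:6][C@@H:3]([CH3:9])[N:2]=[CH:7]1`. The forecaster thought of a methyl group walking to the neighbouring ring atom. I check that against the drawing. The ring has five atoms. C9 is the methyl carbon on N2. C3 stands next to N2, between N2 and N6, and carries one hydrogen. The other methyl sits on C4. C9-N2 breaks. C9-C3 forms. So C3 ends up saturated, with the hydrogen and the methyl both on it. N2-C7 rises to a double bond. N6-C4 rises to a double bond. C3-N6 drops to a single bond. C4-C7 drops to a single bond. That is the whole list of changes.

Now the road to a forecast. The forecaster reasoned that a methyl group offers no lone pair and no pi system to bridge with. The forecaster pictured C9 partly bonded to N2 and C3 at once in a three-centre arrangement. The forecaster judged such a shift costly, since no low-lying acceptor orbital and no neighbouring group would help. From there the forecaster guessed a figure for the barrier. The forecaster reasoned that the product would lie high above the reactant, because the ring would lose its delocalised system. Such a product should pull the transition state toward itself, so the transition state should be late. C9-C3 should already be fairly short by then, and C9-N2 should be stretched beyond it. The forecaster guessed the forming bond to be slightly the shorter of the two.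

That is the forecast. I turn to the calculation and take one question at a time.

Does the path stop anywhere on the way? The path has a single stage. The motion across the top is what I want next. The calculation has a single imaginary frequency of 722i cm-1.

How high is the top? I need a convention before I can answer. Unless something else is named, an energy here is an electronic energy at M06-2X/def2-TZVP on geometries from B3LYP-D3(BJ)/def2-SVP in the gas phase, and a barrier is counted from the minimum at the reactant end of the path. On the geometries optimised at B3LYP-D3(BJ)/def2-SVP, the saddle point's and those of the minima on both sides, the barrier in electronic energy above the minimum at the reactant end of the path in the gas phase comes to 62.5 kcal/mol at B3LYP-D3(BJ)/def2-SVP, 59.0 kcal/mol at ωB97M-V/def2-TZVP and 59.8 kcal/mol at M06-2X/def2-TZVP. The blind forecast of 67.0 kcal/mol for the barrier in electronic energy above the minimum at the reactant end of the path at M06-2X/def2-TZVP//B3LYP-D3(BJ)/def2-SVP in the gas phase came out 7.2 kcal/mol too high. I commit to that figure and go on.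

What about the energy of the whole step? Here the calculation has a reaction energy of 11.3 kcal/mol in electronic energy between the minima at the two ends of the path at M06-2X/def2-TZVP//B3LYP-D3(BJ)/def2-SVP in the gas phase.

Now the two bonds of the shift. I take the bond that breaks. The optimised structures start it with a C9-N2 distance of 1.45 Å at the reactant end of the path. Next comes a C9-N2 distance of 1.94 Å at the transition state. The forecast of 2.02 Å for C9-N2 came out 0.08 Å too long, which counts as a hit.

The bond that forms gets the same treatment. In the computed geometry I find a C9-C3 distance of 1.53 Å at the product end of the path. Beside it stands a C9-C3 distance of 1.97 Å at the transition state. The forecast of 1.95 Å for C9-C3 came out 0.02 Å too short, which counts as a hit.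

What does the motion itself do to these two bonds? Of the stretching of the two forming and breaking bonds in the imaginary mode, C9-C3 makes up 38%. Of the stretching of the two forming and breaking bonds in the imaginary mode, C9-N2 makes up 62%.

I fix my terms before I read the electrons. By bond order is meant the Wiberg bond order in the IAO basis, by charge the IAO charge, at B3LYP-D3(BJ)/def2-SVP.

Charges come next. On the nitrogen that gives up the methyl the calculation places -0.08 e on N2 at the reactant end of the path, then -0.24 e on N2 at the transition state. The receiving carbon shows 0.03 e on C3 at the reactant end of the path, then 0.10 e on C3 at the transition state. The methyl carbon carries -0.28 e on C9 at the reactant end of the path, then -0.28 e on C9 at the transition state.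

Now the bond orders at the top. The two bonds of the shift carry a bond order of 0.43 for C9-C3 and a bond order of 0.45 for C9-N2. Round the ring I read a bond order of 1.39 for N2-C7 and a bond order of 1.40 for C3-N6. I also read a bond order of 1.38 for N6-C4 and a bond order of 1.39 for C4-C7.

How much of the change is that? C9-C3 has covered 44% of the way to its product bond order. C9-N2 has covered 56% of the way to its product bond order. On average the two forming and breaking bonds stand at 50% of their change in bond order.

And the position along the path? The blind forecast that the transition state would be late does not hold: the saddle point is central.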